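Student: How high is the barrier when `C=C(CC#N)NN` splits into `C=C=C` and `N#CNN`, and what does the transition state look like?

Tutor: Let us begin where a forecaster began who had nothing but the drawn structures. The forecaster thought at once of a fragmentation in which everything happens inside one small cycle of reacting atoms. Here is the labelled reaction to follow along: `C=[C:9]([NH:8]N)[CH2:6][C:1]#N>>C=[C:9]=[CH2:6].N#[C:1][NH:8]N`. Read it slowly. The hydrazino nitrogen N8 sits on the alkene carbon C9. Next to C9 comes the methylene carbon C6, and C6 carries the cyano carbon C1. On the product side N8 is attached to C1, and the three-carbon piece has been set free. To get there, N8-C1 forms, while C6-C1 breaks and N8-C9 breaks. In the drawing, C6-C9 rises to a double bond. The atoms N8, C9, C6 and C1 make up the ring of four atoms at the transition state.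

From that ring the forecaster reasoned toward the energy. It reasoned that the count of electrons in such a cycle should bring the transition state no special stabilisation. A thermal shift of this kind would then be expected to cost a great deal. The forecaster thought that some features could soften the cost. It pictured the lone pair on N8 as a good nucleophile toward C1, and it thought that the cyano pi system could take up that pair. The new bond would then have some of the character of an addition to the cyano group.

On the place of the transition state, the forecaster argued that the two products should not differ much in stability from the reactant. It concluded that the transition state would sit midway along the path.

For the geometry, the forecaster expected both partial bonds to nitrogen to be long and alike in length. It reasoned that C1 would be rehybridising under attack, so N8-C1 should still be stretched. It expected N8-C9 to be pulled out from its enamine value by a like amount.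

Now to the calculation, starting with geometry. The forming bond comes out with N8-C1 at 1.50 Å at the transition state, against N8-C1 at 1.34 Å at the product end of the path. On this distance, the blind forecast of 1.88 Å for N8-C1 at the transition state came out 0.38 Å too long. Turn next to the bond that nitrogen gives up. The optimised structures have N8-C9 at 1.39 Å at the reactant end of the path and N8-C9 at 2.08 Å at the transition state. The forecast of 1.96 Å for N8-C9 came out 0.12 Å too short, which counts as a hit. The remaining breaking bond was part of no length estimate; for it the optimisation finds C6-C1 at 1.47 Å at the reactant end of the path and C6-C1 at 1.77 Å at the transition state. The saddle point carries a single imaginary frequency of 468i cm-1, and of the stretching of the three forming and breaking bonds in the imaginary mode, C6-C1 makes up 52%.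

Your first question was about the height. A word on conventions belongs here: what follows is electronic energy at ωB97M-V/def2-TZVP on geometries from B3LYP-D3(BJ)/def2-SVP in the gas phase wherever nothing else is named, with each barrier counted from the minimum at the reactant end of the path. The climb from the reactant is a barrier of 93.6 kcal/mol in electronic energy above the minimum at the reactant end of the path at ωB97M-V/def2-TZVP//B3LYP-D3(BJ)/def2-SVP in the gas phase. As to that height, the blind forecast of 61.0 kcal/mol for the barrier in electronic energy above the minimum at the reactant end of the path at ωB97M-V/def2-TZVP//B3LYP-D3(BJ)/def2-SVP in the gas phase came out 32.6 kcal/mol too low. For the change from one end to the other, the computation yields a reaction energy in electronic energy between the minima at the two ends of the path at ωB97M-V/def2-TZVP//B3LYP-D3(BJ)/def2-SVP in the gas phase that comes to 38.4 kcal/mol. At this level, the products lie higher in energy, relative to the reactant, than the forecaster expected.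

The last matter is how far the bonds have come at the top. Another convention is needed: the bond orders are of Wiberg's kind, in the IAO basis and the charges are IAO charges, at B3LYP-D3(BJ)/def2-SVP. Bond by bond, N8-C1 stands at 73% of its change in bond order at the transition state, and N8-C9 stands at 67% of its change in bond order. For the carbon-carbon bond, C6-C1 stands at 43% of its change in bond order. Over the set, the three forming and breaking bonds have made 61% of their change in bond order on average. Concerning where the top of the path lies, the blind forecast that the transition state would be central does not hold: the transition state is late.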